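How high is the barrier when this diazo compound meets this alkyne, and what does the transition state look like?

It helps to begin with what the forecaster could see and what it could not. It had the structures, the bonds that change, the level and the medium in front of it; it had no number from the calculation. You can stand in the same place. Here is the step as drawn: `CC(=O)[CH:4]=[N+:3]=[N-:9].COC(OC)[C:1]#[C:6]C>>COC(OC)[C:1]1=[C:6](C)[C@H:4](C(C)=O)[N:3]=[N:9]1`. The step drawn here, read from left to right, is a 1,3-dipolar cycloaddition of a diazo compound to an alkyne. Partner A is `CC(=O)[CH:4]=[N+:3]=[N-:9]`, which bears N3, C4 and N9, and partner B is `C[C:6]#[C:1]C(OC)OC`, which bears C1 and C6.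

Read the drawing atom by atom. C4 carries the acetyl group and a hydrogen. It is joined to N3, which bears the positive formal charge, and N9 at the end of the chain bears the negative one. On the alkyne, C6 carries a methyl group, and C1 carries the carbon with the two methoxy groups. Two bonds form, C4-C6 and N9-C1, so a five-membered ring closes through C1, C6, C4, N3 and N9. The drawn ring has C6-C1 and N3-N9 as double bonds and C4-N3 as a single bond.

Now follow the forecaster from those structures. The forecaster reasoned that the acetyl group would pull electron density away from C4. It judged that the alkyne would be neither strongly activated nor strongly polarized. The forecaster concluded that neither partner would offer a matched pairing of donor and acceptor, and that this would keep the barrier up. The forecaster expected C4-C6 to be somewhat more developed than N9-C1 since the diazo carbon would be the softer and more polarizable end. Both distances should still be long, with the alkyne carbons only beginning to bend. The forecaster judged that the transition state would be central, roughly midway between the two ends of the path.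

Now turn to the calculation, and take the geometry. The optimised saddle point has a C4-C6 distance of 2.25 Å at the transition state. The forecast of 2.25 Å for C4-C6 proved exactly right, which counts as a hit. The second forming bond comes out with an N9-C1 distance of 2.17 Å. The forecast of 2.45 Å for N9-C1 proved 0.28 Å too long. For comparison, the finished ring has a C4-C6 distance of 1.50 Å at the product end of the path and an N9-C1 distance of 1.43 Å.

Next comes the energy. Energies are given in electronic energy at ωB97M-V/def2-TZVP//B3LYP-D3(BJ)/def2-SVP in the gas phase and a barrier is counted from the separated molecules, unless something else is named. Between the two sides of the step the calculation has a reaction energy of -51.3 kcal/mol at ωB97M-V/def2-TZVP//B3LYP-D3(BJ)/def2-SVP in the gas phase, in electronic energy, between the separate, relaxed molecules of the two sides. The frontier orbitals of the two partners come in here as well: the gap from the HOMO of partner A to the LUMO of partner B at B3LYP-D3(BJ)/def2-SVP, 7.8 eV, is larger than the gap from the HOMO of partner B to the LUMO of partner A at B3LYP-D3(BJ)/def2-SVP, 4.9 eV. The climb to the saddle point can be split by partner, and the 23.3 kcal/mol of electronic energy to distort partner A, the 9.9 kcal/mol of electronic energy to distort partner B and the electronic interaction energy of -21.6 kcal/mol between them add up to the barrier of 11.6 kcal/mol in electronic energy above the separated molecules at B3LYP-D3(BJ)/def2-SVP in the gas phase. For the barrier itself, on the geometries optimised at B3LYP-D3(BJ)/def2-SVP, the saddle point's and those of the minima on both sides, the barrier in electronic energy above the separated molecules in the gas phase comes to 11.6 kcal/mol at B3LYP-D3(BJ)/def2-SVP, 10.4 kcal/mol at B3LYP-D3(BJ)/6-31G(d), 16.0 kcal/mol at B3LYP-D3(BJ)/def2-TZVP, 13.8 kcal/mol at M06-2X/6-31G(d) and 16.3 kcal/mol at ωB97M-V/def2-TZVP. The blind forecast of 24.0 kcal/mol for the barrier in electronic energy above the separated molecules at ωB97M-V/def2-TZVP//B3LYP-D3(BJ)/def2-SVP in the gas phase proved 7.7 kcal/mol too high.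

That leaves your question about the look of the transition state. Charges are IAO charges and bond orders are Wiberg bond orders in the IAO basis, at B3LYP-D3(BJ)/def2-SVP. The saddle point has a C4-C6 bond order of 0.30 at the transition state and an N9-C1 bond order of 0.32. Elsewhere in the ring it has a C4-N3 bond order of 1.25, a C6-C1 bond order of 2.43 and an N3-N9 bond order of 2.26. C4-C6 has covered 30% of the way to its product bond order, and N9-C1 has covered 29% of the way to its product bond order. On average the two forming bonds stand at 30% of their change in bond order. Along the path the bonds change in one stage. The blind forecast that the transition state would be central does not hold: the transition state is early.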